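Look at the board with me: `CC[N+:5](=[CH2:2])[O-:3].C/[CH:1]=[CH:7]/C1OCCO1>>CC[N:5]1[CH2:2][C@H:7](C2OCCO2)[C@@H:1](C)[O:3]1`. The forecaster thought first that the nitrone looked ordinary, neither strongly nucleophilic nor strongly electrophilic. As drawn, from left to right, this step is a 1,3-dipolar cycloaddition of a nitrone to an alkene. Partner A is `[CH2:2]=[N+:5]([O-:3])CC`, which bears C2, O3 and N5, and partner B is `C/[CH:1]=[CH:7]/C1OCCO1`, which bears C1 and C7.

Which bonds must change? You can read that off the drawing. N5 carries the ethyl group, O3 and the methylene end C2. On the alkene, C1 carries the methyl group and C7 carries the cyclic acetal. C2-C7 and O3-C1 are the two new bonds, and a five-membered ring closes through N5. The C2-N5 double bond drops to a single bond, and the C7-C1 double bond does the same.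

Now go back to the reasoning from the structures alone. The forecaster reasoned that a lone ethyl group on nitrogen and a bare carbon end left both termini open. What about the alkene? The forecaster reasoned that neither substituent conjugated with the double bond. It judged the alkene to be essentially an unactivated alkyl alkene. How high should the barrier be? The forecaster expected it to lie above that of a terminal or activated alkene, because both alkene carbons carried substituents and would have to pyramidalize.

And the new bonds at the saddle point? C2-C7 should come out slightly longer than O3-C1. The forecaster reasoned that the oxygen bond would form over a shorter distance. How far along should the saddle point stand? The forecaster pictured a central transition state with bond formation roughly midway.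

Now open the calculation, and start with the geometry. The reacting atoms form a ring of five atoms at the transition state, in the exo arrangement. What do you find at the carbon end of that ring? The optimised structure has C2-C7 measuring 2.15 Å at the transition state. The forecast of 2.20 Å for C2-C7 was 0.05 Å too long, which counts as a hit. Move across to the oxygen end, where the computed structure has O3-C1 measuring 2.13 Å. The forecast of 2.10 Å for O3-C1 was 0.03 Å too short, which counts as a hit. Where do these two bonds end up? The ring closes with C2-C7 measuring 1.55 Å at the product end of the path and O3-C1 measuring 1.44 Å.

What does it cost to bend the two partners into that geometry, and what do they get back? Before any energy, the ground rules: here the level is ωB97M-V/def2-TZVP//B3LYP-D3(BJ)/def2-SVP in the gas phase, energies are told in electronic energy and a barrier is measured from the separated molecules, save where something else is named. The 14.2 kcal/mol of electronic energy to distort partner A, the 10.1 kcal/mol of electronic energy to distort partner B and the electronic interaction energy of -20.6 kcal/mol between them add up to the barrier of 3.7 kcal/mol in electronic energy above the separated molecules at B3LYP-D3(BJ)/def2-SVP in the gas phase. For the barrier itself, the calculation settles on an 8.7 kcal/mol barrier in electronic energy above the separated molecules at ωB97M-V/def2-TZVP//B3LYP-D3(BJ)/def2-SVP in the gas phase. The blind forecast of 15.5 kcal/mol for the barrier in electronic energy above the separated molecules at ωB97M-V/def2-TZVP//B3LYP-D3(BJ)/def2-SVP in the gas phase was 6.8 kcal/mol too high. Beyond the saddle point lies a reaction energy that comes to -37.4 kcal/mol in electronic energy between the separate, relaxed molecules of the two sides at ωB97M-V/def2-TZVP//B3LYP-D3(BJ)/def2-SVP in the gas phase.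

One more look at the separate partners: how do their frontier orbitals line up? The gap from the HOMO of partner A to the LUMO of partner B at B3LYP-D3(BJ)/def2-SVP, 6.3 eV, and the gap from the HOMO of partner B to the LUMO of partner A at B3LYP-D3(BJ)/def2-SVP, 6.2 eV, are about the same.

That leaves the last question, the look of the transition state. Charges are IAO charges and bond orders are Wiberg bond orders in the IAO basis, at B3LYP-D3(BJ)/def2-SVP. How much charge has moved between the partners? The computed structure has a net charge of 0.01 e on partner A at the transition state and a net charge of -0.01 e on partner B at the transition state. What about the new bonds? The saddle point carries a bond order of 0.39 for C2-C7 at the transition state and a bond order of 0.34 for O3-C1. Among the bonds already present, you find a bond order of 1.38 for C2-N5, a bond order of 1.48 for C7-C1 and a bond order of 1.20 for N5-O3. How many stages does the path have? The path has a single stage. Next, the two forming bonds one at a time: C2-C7 has made 40% of its change in bond order at the transition state, and O3-C1 has made 35% of its change in bond order. C2-C7 and O3-C1 are about equally far along at the transition state, and the calculation assigns a synchronicity of 0.94 at the transition state. On average the two forming bonds stand at 38% of their change in bond order at the transition state. The blind forecast that the transition state would be central does not hold: the saddle point is early.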